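Let us start with what is drawn on the board, `COC(OC)/[CH:9]=[CH:7]/[CH2:5][O:6][C:2](C)=[CH2:8]`. O6 links two pieces. On one side it is bonded to C2, which carries a methyl group and the terminal methylene C8. On the other side it is bonded to the methylene C5, and C5 is joined to C7, which is doubly bonded to C9. C9 in turn bears a carbon holding two methoxy groups. Now the product, `COC(OC)[C@H:9]([CH2:8][C:2](C)=[O:6])[CH:7]=[CH2:5]`. Reading the two drawings against each other, C8-C9 forms and O6-C5 breaks. C2-O6 rises to a double bond and C5-C7 rises to a double bond, while C8-C2 drops to a single bond and C7-C9 drops to a single bond. C9 ends up as a stereocentre that carries the dimethoxymethyl group, the new vinyl group and the chain leading to the methyl ketone.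

At the saddle point the reacting atoms form a ring of six atoms, and the optimised structure has it as a boat. That geometry, like those of the minima on both sides, was found at B3LYP-D3(BJ)/def2-SVP in the gas phase; each further level is a single point on these geometries.

We write two questions on the board. What does going to each of the other levels do to the barrier of this step? And how high is the barrier at each level?

We need a convention for the energies: unless something else is named, an energy here is an electronic energy at B3LYP-D3(BJ)/def2-SVP in the gas phase, and a barrier is counted from the reactant at its lowest located minimum.

We take the shifts one level after another, keeping the basis set to begin with: set against B3LYP-D3(BJ)/def2-SVP, ωB97X-D/def2-SVP//B3LYP-D3(BJ)/def2-SVP raises the barrier, counted from the reactant at its lowest located minimum, by 7.1 kcal/mol, both in electronic energy in the gas phase. Next we turn to the triple-zeta single point, where, set against B3LYP-D3(BJ)/def2-SVP, ωB97X-D/def2-TZVP//B3LYP-D3(BJ)/def2-SVP raises the barrier, counted from the reactant at its lowest located minimum, by 6.3 kcal/mol, both in electronic energy in the gas phase.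

Now we can write the barriers themselves for this boat saddle point, in the same order of levels: on the geometries optimised at B3LYP-D3(BJ)/def2-SVP, the saddle point's and those of the minima on both sides, the barrier in electronic energy above the reactant at its lowest located minimum in the gas phase comes to 28.7 kcal/mol at B3LYP-D3(BJ)/def2-SVP, 35.7 kcal/mol at ωB97X-D/def2-SVP and 35.0 kcal/mol at ωB97X-D/def2-TZVP.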